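`C[CH:9]=[N+:3]=[N-:2].C/[CH:5]=[N:4]/c1ccc(Cl)cc1`

Which atoms make up the ring in which the bonds change? Five of them: C9, N3 and N2 from one molecule, N4 and C5 from the other, in the reaction `C[CH:9]=[N+:3]=[N-:2].C/[CH:5]=[N:4]/c1ccc(Cl)cc1>>C[C@@H:9]1[N:3]=[N:2][N:4](c2ccc(Cl)cc2)[C@@H:5]1C`.

The step drawn here, read from left to right, is a 1,3-dipolar cycloaddition of a diazo compound to an imine.

What is each molecule on the left? The first is diazoethane, `C[CH:9]=[N+:3]=[N-:2]`. Its carbon C9 bears a methyl group, and the drawing puts a formal positive charge on N3 and a formal negative charge on the end nitrogen N2. The second is `C/[CH:5]=[N:4]/c1ccc(Cl)cc1`, with a double bond between C5 and N4. C5 bears a methyl group and N4 bears a para-chlorophenyl group, and these two groups stand trans across the double bond as drawn.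

Which bonds are new on the right? Two bonds form: C9-C5 joins the two carbons, and N2-N4 joins the end nitrogen of the diazo unit to the imine nitrogen.

Which bonds are gone? No bond breaks outright. C9-N3 drops to a single bond, and C5-N4 drops to a single bond.

What stands on the right? One molecule, the triazoline `C[C@@H:9]1[N:3]=[N:2][N:4](c2ccc(Cl)cc2)[C@@H:5]1C`, with no formal charges as drawn. C9 and C5 are stereocentres there, each with the configuration drawn.

Throughout this class two molecules become one; energies, geometries and harmonic frequencies alike come from B3LYP-D3(BJ)/def2-SVP, gas phase; the two reaction energies told here are taken between the separate, relaxed molecules of the two sides, as the product side's energy less the reactant side's. This step's reaction energy: -27.8 kcal/mol in electronic energy, -22.3 kcal/mol with zero-point energy; the correction is +5.5 kcal/mol. Every vibration keeps some energy even at absolute zero, its zero-point energy; one molecule made from two has more vibrations than the two had together. Leaving the class aside and counting all 22,029 computed steps in which two molecules become one, none larger than 28 non-hydrogen atoms, the correction has a median of +4.5 kcal/mol, and four in five lie between +3.4 kcal/mol and +5.6 kcal/mol; for a similar step of a class not counted here: add 4.5 kcal/mol to its electronic reaction energy; margin 1.1 kcal/mol. That margin comes from the classes counted, most of them cycloadditions, and holds less often outside them. Among 68 counted steps of this class the median correction is +4.9 kcal/mol; +4.3 kcal/mol to +5.5 kcal/mol holds four in five; this step's own correction lies at the upper end of that range. Knowing the class sharpens the estimate: add 4.9 kcal/mol to the electronic reaction energy of a further step to reach the one with zero-point energy, margin 0.6 kcal/mol, as far as that range reaches from the median; such a margin covers the correction alone and says nothing of how accurate either reaction energy is. Worked on this step, the rule by the count of molecules gives -23.3 kcal/mol; computed: -22.3 kcal/mol; 1.0 kcal/mol apart, inside the count's margin of 1.1 kcal/mol. By the class's median, -27.8 kcal/mol plus 4.9 kcal/mol, the estimate for this step is -22.9 kcal/mol: a gap of 0.6 kcal/mol to the computed -22.3 kcal/mol, inside the class's margin of 0.6 kcal/mol; on this step the class's rule is the closer of the two.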